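`O=[C:8]=[CH:6]Cl.O=[C:4]=[CH:5]C(F)(F)F`

Two bonds have to be made, C6-C4 and C8-C5, while C6-C8 and C5-C4 each drop to a single bond: `O=[C:8]=[CH:6]Cl.O=[C:4]=[CH:5]C(F)(F)F>>O=[C:8]1[C@H:6](Cl)[C:4](=O)[C@H:5]1C(F)(F)F`. As drawn, from left to right, this step is a [2+2] cycloaddition of two ketenes to a cyclobutane-1,3-dione. On the left stand two separate open-chain molecules. One is chloroketene, `O=[C:8]=[CH:6]Cl`: C8 is its central carbon, double-bonded to oxygen and to C6, and C6 carries one hydrogen and one chlorine. The other is trifluoromethylketene, `O=[C:4]=[CH:5]C(F)(F)F`: C4 is its central carbon, double-bonded to oxygen and to C5, and C5 carries one hydrogen and the trifluoromethyl group. On the right stands a single molecule, `O=[C:8]1[C@H:6](Cl)[C:4](=O)[C@H:5]1C(F)(F)F`, with a four-membered ring of carbon atoms that runs C8, C6, C4, C5 and back to C8. Each new bond joins the central carbon of one ketene to the substituted carbon of the other. C8 and C4 are the two carbonyl carbons of the ring, and they stand opposite each other in it. C6 and C5 are the other two ring atoms; C6 holds the chlorine, C5 holds the trifluoromethyl group, and each is drawn with a defined configuration. Each reaction energy is taken between the separate, relaxed molecules of the two sides; both levels are run on one set of geometries, from B3LYP-D3(BJ)/def2-SVP; all energies are electronic energies in the gas phase. This step's reaction energy is -28.7 kcal/mol at B3LYP-D3(BJ)/def2-SVP and -21.3 kcal/mol at B3LYP-D3(BJ)/def2-TZVP; that is a shift of +7.4 kcal/mol. For this class (52 counted steps), the same change of level shifts the reaction energy by +6.9 kcal/mol in the median, by +6.0 kcal/mol to +8.0 kcal/mol in eight of ten; this step is not among those counted; it lies inside that span. Given a further step of the class, add 6.9 kcal/mol to the value at B3LYP-D3(BJ)/def2-SVP, and the result estimates that step's reaction energy at B3LYP-D3(BJ)/def2-TZVP, give or take 1.1 kcal/mol, that span's farthest reach from its median; that margin is on the change of level alone. On this step: -28.7 kcal/mol plus 6.9 kcal/mol gives -21.8 kcal/mol; the value computed at B3LYP-D3(BJ)/def2-TZVP is -21.3 kcal/mol; the two values lie 0.5 kcal/mol apart, inside the margin. This step's reaction energy is better taken from ωB97M-V/def2-TZVP, which on the same geometries gives -27.4 kcal/mol.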